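`C/[CH:1]=[CH:4]\[CH3:8].N[N:5]=[CH2:2]`

On seeing the two structures, the forecaster thought of a single cyclic event with no intermediate. It reasoned that an allylic hydrogen would pass from the alkene to the nitrogen while a carbon-carbon bond closes at the other end. What would such a step cost? The forecaster argued that the amino group on nitrogen should push electron density into the carbon-nitrogen double bond, so that C2 would be a poor acceptor. It thought that the two methyl groups would help the alkene only a little, and that the barrier should therefore stay where a simple alkene with an unactivated partner would put it. Where along the path would the saddle point lie? The forecaster judged that the bonds won and the bonds lost should roughly balance, so that the transition state would be central. It pictured the hydrogen about midway between its two neighbours, and it expected the breaking bond to be stretched slightly beyond the forming one.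

Before any number, what do the drawings themselves fix? To name the molecules: partner A is `C/[CH:1]=[CH:4]\[CH3:8]`, which bears C1, H8, C4 and C8, and partner B is `[CH2:2]=[N:5]N`, which bears C2 and N5. The whole change is `C/[CH:1]=[CH:4]\[CH3:8].N[N:5]=[CH2:2]>>C[CH:1]([CH2:2][NH:5]N)[CH:4]=[CH2:8]`. C1-C2 forms, H8-N5 forms and C8-H8 breaks. The reacting atoms C1, C2, N5, H8, C8 and C4 close a ring of six at the saddle point.

Is it truly one event? By the calculation, the path runs in one stage. Where does the hydrogen stand? The calculation gives C1-C2 at 2.16 Å and H8-N5 at 1.31 Å and C8-H8 at 1.40 Å at the transition state. Which atoms move in the crossing itself? The saddle point has a single imaginary frequency of 1533i cm-1, in which C8-H8 makes up 50% of the stretching of the three forming and breaking bonds in the imaginary mode and H8-N5 makes up 49% of the stretching of the three forming and breaking bonds in the imaginary mode.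

How far has each bond changed? A convention is needed here: the charges are IAO charges and the bond orders are of Wiberg's kind, in the IAO basis, at B3LYP-D3(BJ)/def2-SVP. With that, C8-H8 has made 55% of its change in bond order at the transition state, H8-N5 has made 51% of its change in bond order and C1-C2 has made 43% of its change in bond order. Over the set, on average the three forming and breaking bonds stand at 50% of their change in bond order. Does charge pass between the molecules? The calculation finds that partner A has given up 0.07 e of charge at the transition state.

How high is the climb? Another convention comes in: unless something else is named, an energy here is an electronic energy at ωB97M-V/def2-TZVP on geometries from B3LYP-D3(BJ)/def2-SVP in the gas phase, and a barrier is counted from the separated molecules. The calculation gives a 37.1 kcal/mol barrier in electronic energy above the separated molecules at ωB97M-V/def2-TZVP//B3LYP-D3(BJ)/def2-SVP in the gas phase. What is that climb made of? At the level of the geometries, the 39.5 kcal/mol of electronic energy to distort partner A, the 9.4 kcal/mol of electronic energy to distort partner B and the electronic interaction energy of -18.1 kcal/mol between them add up to the barrier of 30.8 kcal/mol in electronic energy above the separated molecules at B3LYP-D3(BJ)/def2-SVP in the gas phase.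

Now the verdicts, item by item. On the barrier: the blind forecast of 36.0 kcal/mol for the barrier in electronic energy above the separated molecules at ωB97M-V/def2-TZVP//B3LYP-D3(BJ)/def2-SVP in the gas phase came out 1.1 kcal/mol too low, which counts as a hit. On the place of the saddle point: the blind forecast that the transition state would be central holds: the transition state is central. On the forming bond to hydrogen: the blind forecast of 1.32 Å for H8-N5 at the transition state came out 0.01 Å too long, which counts as a hit. On the breaking bond to hydrogen: the forecast of 1.38 Å for C8-H8 came out 0.02 Å too short, which counts as a hit.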